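A student asks: when this nitrile oxide meets this alkene, which end of the one bonds to which end of the other, and how high is each barrier?

Let us begin with what the drawings tell us. One partner is `CC(C)[C:1]#[N+:7][O-:2]`, a nitrile oxide. C1 carries an isopropyl group and is joined to N7, and N7 in turn carries O2, with a formal positive charge on N7 and a formal negative charge on O2. The other partner is `COC[CH:9]=[CH2:6]`. Its double bond runs between C9 and C6. C9 bears a methoxymethyl group, with the ether oxygen one atom removed from C9, and C6 is a bare methylene end. So a group stands on C1 and on C9, while O2 and C6 carry none.

Now the fork. Each end of the dipole must find an end of the alkene, and there are two ways of pairing them. On the path called substituted carbon at oxygen, C1-C6 forms and O2-C9 forms: `CC(C)[C:1]#[N+:7][O-:2].COC[CH:9]=[CH2:6]>>COC[C@H:9]1[O:2][N:7]=[C:1](C(C)C)[CH2:6]1`. On the path called substituted carbon at carbon, C1-C9 forms and O2-C6 forms: `CC(C)[C:1]#[N+:7][O-:2].COC[CH:9]=[CH2:6]>>COC[C@@H:9]1[C:1](C(C)C)=[N:7][O:2][CH2:6]1`. Each path makes two new bonds and closes a five-membered ring, and in each C6-C9 drops to a single bond and C1-N7 drops from a triple to a double bond. The two products differ in where the methoxymethyl group ends up. In `COC[C@@H]1CC(C(C)C)=NO1` it stands on the ring carbon joined to oxygen, and in `COC[C@H]1CON=C1C(C)C` it stands on the ring carbon joined to the carbon that bears the isopropyl group.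

What might one guess from these structures alone? The forecaster reasoned that the accepting orbital of the dipole would have its largest coefficient on C1, and that the donating orbital of the alkene would have its largest coefficient on C6. It expected that bonding C1 to C6 would give the better matched transition state. The forecaster thought that joining C1 to C9 would press the isopropyl group against the methoxymethyl group at the tightest part of the forming ring. It reasoned that placing the substituted carbon beside the small oxygen end should cost little. The forecaster expected that the substituted carbon at oxygen path would have the lower barrier.

Energies are given in electronic energy at ωB97M-V/def2-TZVP//B3LYP-D3(BJ)/def2-SVP in the gas phase, unless something else is named, and a barrier is counted from the separated molecules. The blind forecast that the substituted carbon at oxygen path would have the lower barrier does not hold: the barrier in electronic energy above the separated molecules at ωB97M-V/def2-TZVP//B3LYP-D3(BJ)/def2-SVP in the gas phase on the substituted carbon at oxygen path, 12.7 kcal/mol, and that on the substituted carbon at carbon path, 12.6 kcal/mol, are about the same.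

Now let us go to the saddle points themselves. At each transition state the reacting atoms form a ring of five atoms. Start with the pair of forming bonds: the optimised structure has C1-C6 at 2.20 Å and O2-C9 at 2.35 Å at the transition state of the substituted carbon at oxygen path. Its counterpart across the fork has C1-C9 at 2.21 Å and O2-C6 at 2.26 Å at the transition state of the substituted carbon at carbon path. The bond orders are of Wiberg's kind, in the IAO basis and the charges are IAO charges, at B3LYP-D3(BJ)/def2-SVP. As for the position along the reaction, the transition state is early in both paths.

Set side by side, the barrier in electronic energy above the separated molecules at ωB97M-V/def2-TZVP//B3LYP-D3(BJ)/def2-SVP in the gas phase of the substituted carbon at carbon path and that of the substituted carbon at oxygen path lie 0.1 kcal/mol apart, which counts as about the same. The substituted carbon at carbon path and the substituted carbon at oxygen path lie too close to name a winner.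

What can still be compared at the two saddle points? Turning to the dipole, the two paths are about the same in the charge on C1 and the charge on O2, all at the transition state. The alkene carbons are the next place to look, and the calculation places -0.31 e on C6 at the transition state of the substituted carbon at oxygen path and -0.11 e on C9. Across the fork, the same two atoms carry -0.25 e on C6 at the transition state of the substituted carbon at carbon path and -0.16 e on C9.

The two products come next: the reaction energy in electronic energy between the separate, relaxed molecules of the two sides at ωB97M-V/def2-TZVP//B3LYP-D3(BJ)/def2-SVP in the gas phase on the substituted carbon at oxygen path, -51.7 kcal/mol, is lower than that on the substituted carbon at carbon path, -49.1 kcal/mol. Finally, for the level used to optimise the geometries, the barrier in electronic energy above the separated molecules at B3LYP-D3(BJ)/def2-SVP in the gas phase on the substituted carbon at oxygen path, 8.1 kcal/mol, and that on the substituted carbon at carbon path, 7.4 kcal/mol, are about the same.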